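`C[Si](C)(C)[C:1]1=[C:9](C)[CH2:3][S@@:6](=O)[O:7][CH2:2]1>>C[Si](C)(C)[C:1]([C:9](C)=[CH2:3])=[CH2:2].O=[S:6]=[O:7]`

`COC(=O)[C:1]1=[C:9](C)[CH2:3][S@@:6](=O)[O:7][CH2:2]1>>COC(=O)[C:1]([C:9](C)=[CH2:3])=[CH2:2].O=[S:6]=[O:7]`

One class holds both reactions shown: taken from left to right as drawn, either one is a retro-hetero-Diels-Alder loss of sulfur dioxide from a sultine to a diene.

The trimethylsilyl member and the methoxycarbonyl member share one ring skeleton and one set of bond changes. On the left-hand side of each stands a single molecule: a six-membered ring of C1, C9, C3, S6, O7 and C2, with a double bond C9-C1, a methyl group on C9 and a second oxygen doubly bonded to S6. On the right-hand side of each stand two molecules: an open-chain diene, with the carbon chain C2, C1, C9, C3, and sulfur dioxide. Two ring bonds break: C3-S6 and C2-O7. In the diene, C3-C9 and C1-C2 are double bonds that the left-hand side lacks, and C9-C1 drops to a single bond. In sulfur dioxide, O7-S6 rises to a double bond. The one group changed is the substituent on C1: trimethylsilyl in the trimethylsilyl member, methoxycarbonyl in the methoxycarbonyl member. On the left-hand side it sits on C1, an atom of the ring double bond, next to C2 and two bonds from C3. On the right-hand side it sits on the same C1, now an inner diene carbon bearing the double bond to C2 and the single bond to C9.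

One definition serves both members: right-hand side less left-hand side, taken between the separate, relaxed molecules of the two sides; the reaction energies compared are electronic ones, for the gas phase; lower means further towards the negative; at 1.0 kcal/mol or less apart, two reaction energies are too close to call; the four numbers rest on the structures optimised at B3LYP-D3(BJ)/def2-SVP.

Taken at B3LYP-D3(BJ)/def2-SVP, the reaction energy is 18.0 kcal/mol in the trimethylsilyl member's case and 16.9 kcal/mol in the methoxycarbonyl member's; the two differ by 1.1 kcal/mol, with the methoxycarbonyl member the lower.

At B3LYP-D3(BJ)/def2-TZVP, 7.5 kcal/mol is computed as the reaction energy of the trimethylsilyl member, 6.8 kcal/mol as that of the methoxycarbonyl member; the two differ by 0.7 kcal/mol: too close to call.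

On paper, the methoxycarbonyl member's reaction forwards and the trimethylsilyl member's backwards add up to an exchange, whose energy is the methoxycarbonyl member's reaction energy less the trimethylsilyl member's.

On going from B3LYP-D3(BJ)/def2-SVP to B3LYP-D3(BJ)/def2-TZVP the reaction energy of the trimethylsilyl member shifts by -10.5 kcal/mol, the one of the methoxycarbonyl member by -10.1 kcal/mol; the difference was -1.1 kcal/mol and becomes -0.7 kcal/mol: a change of 0.4 kcal/mol.

For 306 counted pairs from 266 reactions of the class, 0.3 kcal/mol is the median size of a difference's change, 10.7 kcal/mol that of a reaction energy's shift; in eight pairs out of ten the change is 0.9 kcal/mol or less; 159 pairs can be ranked at B3LYP-D3(BJ)/def2-SVP, and at B3LYP-D3(BJ)/def2-TZVP the ranking is unchanged in 130, reversed in none and lost, as too close, in 29; this pair is one of the pairs counted for the class.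

Looking ahead to the next pair of this class, no correction is applied: the difference at B3LYP-D3(BJ)/def2-SVP is taken over at B3LYP-D3(BJ)/def2-TZVP, and eight times out of ten that misses by 0.9 kcal/mol or less; of the 159 ranked pairs the ranking survives in 130; a difference changes by 0.3 kcal/mol in the median, a reaction energy on its own shifts by 10.7 kcal/mol: at least twice as much; what is measured is the change of level, not the error of either level.

In this pair the difference changes by 0.4 kcal/mol, within the rule's 0.9 kcal/mol; the methoxycarbonyl member lies lower at B3LYP-D3(BJ)/def2-SVP, while at B3LYP-D3(BJ)/def2-TZVP no lower member can be named.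

How often such an estimate holds was counted on some computed cases of the class; for further cases it may hold less often.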